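`N#CC[N:6]=[N+:8]=[N-:1].CO/[CH:4]=[CH:5]/C`

Notes to self on the azide plus enol ether step. The bonds change in a ring of five atoms at the saddle point: N6, N8 and N1 from the azide `N#CCN=[N+]=[N-]`, C4 and C5 from the alkene `C/C=C/OC`. With labels the whole step is `N#CC[N:6]=[N+:8]=[N-:1].CO/[CH:4]=[CH:5]/C>>CO[C@H:4]1[N:6](CC#N)[N:8]=[N:1][C@@H:5]1C`.

Reading the drawn structures. N6 is the azide nitrogen that carries the cyanomethyl group, N8 is the middle nitrogen with the formal positive charge, N1 is the terminal nitrogen with the formal negative charge. C4 carries the methoxy group, C5 carries the methyl group. Two bonds form: N6-C4 forms and N1-C5 forms. C4-C5 drops to a single bond, and N6-N8 drops to a single bond as well. The formal charges on N8 and N1 are gone in the product `CO[C@@H]1[C@@H](C)N=NN1CC#N`, where the substituted nitrogen is bonded to the carbon with the methoxy group.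

The saddle point and the minima on both sides were optimised at B3LYP-D3(BJ)/def2-SVP in the gas phase. The other levels are single points on those structures.

Questions to keep open while reading on. How high is the barrier at the level of the geometries? What does each of the other levels make of it? Which way does each shift go, and by how much?

Convention, so I do not have to look it up again: barriers are counted from the separated molecules; unless something else is named they are given in electronic energy, in the gas phase, at B3LYP-D3(BJ)/def2-SVP.

Now the barriers, one level after another. At the level of the geometries the calculation gives a barrier in electronic energy above the separated molecules at B3LYP-D3(BJ)/def2-SVP in the gas phase that comes to 10.3 kcal/mol. The next single point yields a barrier in electronic energy above the separated molecules at B3LYP/6-31G(d)//B3LYP-D3(BJ)/def2-SVP in the gas phase that comes to 16.5 kcal/mol. Then comes a barrier in electronic energy above the separated molecules at M06-2X/6-31G(d)//B3LYP-D3(BJ)/def2-SVP in the gas phase that comes to 14.3 kcal/mol.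

Reaction energies, same order of levels. The step has a reaction energy in electronic energy between the separate, relaxed molecules of the two sides at B3LYP-D3(BJ)/def2-SVP in the gas phase that comes to -31.7 kcal/mol. Next to note is a reaction energy in electronic energy between the separate, relaxed molecules of the two sides at B3LYP/6-31G(d)//B3LYP-D3(BJ)/def2-SVP in the gas phase that comes to -27.0 kcal/mol. The remaining entry is a reaction energy in electronic energy between the separate, relaxed molecules of the two sides at M06-2X/6-31G(d)//B3LYP-D3(BJ)/def2-SVP in the gas phase that comes to -39.2 kcal/mol.

Now the shifts against the level of the geometries, again in that order. In electronic energy in the gas phase, the change from B3LYP-D3(BJ)/def2-SVP to B3LYP/6-31G(d)//B3LYP-D3(BJ)/def2-SVP raises the barrier, counted from the separated molecules, by 6.2 kcal/mol. In electronic energy in the gas phase, the change from B3LYP-D3(BJ)/def2-SVP to M06-2X/6-31G(d)//B3LYP-D3(BJ)/def2-SVP raises the barrier, counted from the separated molecules, by 3.9 kcal/mol.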